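Start with the ring as drawn: `C[C:6]1=[C:1](OC(F)(F)F)[CH2:4][C:9](=O)[O:3][CH2:8]1`. It is a six-membered ring with one oxygen in it, a cyclic ester. C1 carries the trifluoromethoxy group and C6 carries a methyl group, and these two carbons share the ring double bond. Next to C1 sits C4, a methylene carbon joined to the carbonyl carbon C9. Next to C6 sits C8, another methylene carbon, joined to the ring oxygen O3. O3 is bonded to C9, which completes the ring. C9 carries the carbonyl oxygen and no hydrogen.

The whole step as drawn is `C[C:6]1=[C:1](OC(F)(F)F)[CH2:4][C:9](=O)[O:3][CH2:8]1>>C[C:6]([C:1](OC(F)(F)F)=[CH2:4])=[CH2:8].O=[C:9]=[O:3]`. As drawn, from left to right, this step is a retro-hetero-Diels-Alder loss of carbon dioxide from a 3,6-dihydro-2-pyranone to a diene.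

Read the change bond by bond. Two bonds break, C4-C9 and C8-O3. C4-C1 rises to a double bond, C6-C8 rises to a double bond, and C1-C6 drops to a single bond. O3-C9 rises to a double bond, so C9 leaves with both of its oxygens as carbon dioxide. What stays behind is an unbroken chain of four carbons, C4, C1, C6 and C8. Both ends of that chain are methylene ends, and the methyl and trifluoromethoxy groups stay on the two inner carbons. One piece of bookkeeping is needed for what comes below: by bond order is meant the Wiberg bond order in the IAO basis.

Now the forecaster's view from the structures alone. The forecaster reasoned that the electrons would shift around the ring in one cyclic reorganisation, so no intermediate should appear and the path should run through a single transition state in one stage. The forecaster reasoned that the barrier would come from stretching two single bonds, with the new conjugation of the diene expected to pay back only part of that cost. The forecaster judged C8-O3 to be the weaker of the two breaking bonds and expected it to stretch further at the transition state. The carbon-carbon bond C4-C9 would trail behind it. It reasoned that bond breaking would dominate and that product formation would be only moderately downhill, so the transition state should sit roughly midway between the two ends.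

That leaves four plain questions for any chemist looking at this ring: how high the climb is, where along the way the top sits, which of the two ring bonds goes ahead of the other, and whether the path pauses anywhere. For the path itself, the level is B3LYP-D3(BJ)/def2-SVP in the gas phase and the energies are given in electronic energy, unless something else is named; a barrier is counted from the minimum at the reactant end of the path.

Start with the two ring bonds that break: at 3% of the stretch of the path in which the bonds change the electronic energy at B3LYP-D3(BJ)/def2-SVP in the gas phase is 13.8 kcal/mol above the minimum at the reactant end of the path, with C4-C9 at 1.53 Å (bond order 0.93), C8-O3 at 1.58 Å (0.85). Keep your eye on those same two bonds and move further along the path. At 50% of that stretch the energy is 38.9 kcal/mol, with C4-C9 at 1.73 Å (bond order 0.67), C8-O3 at 2.18 Å (0.29). The point at 50% of that stretch is not the path's end: its energy stands 39.5 kcal/mol above the minimum at the product end of the path. The step as a whole shows a -0.6 kcal/mol reaction energy in electronic energy between the minima at the two ends of the path at B3LYP-D3(BJ)/def2-SVP in the gas phase.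

How high is the top of the climb? The calculation gives a barrier in electronic energy above the minimum at the reactant end of the path at B3LYP-D3(BJ)/def2-SVP in the gas phase that comes to 39.0 kcal/mol. Beside it stands a barrier in electronic energy above the minimum at the reactant end of the path at ωB97M-V/def2-TZVP//B3LYP-D3(BJ)/def2-SVP in the gas phase that comes to 43.8 kcal/mol. The blind forecast of 43.0 kcal/mol for the barrier in electronic energy above the minimum at the reactant end of the path at B3LYP-D3(BJ)/def2-SVP in the gas phase came out 4.0 kcal/mol too high.

Where does the transition state lie? The transition state lies at 52% of the stretch of the path in which the bonds change. The blind forecast that the transition state would be central holds: judged by how far the bond changes have come, the transition state is central.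

Do the two ring bonds go together or one after the other? C8-O3 is half changed at 39% of the stretch of the path in which the bonds change, and C4-C9 is half changed at 63% of that stretch. At the transition state, C8-O3 is further along than C4-C9. The blind forecast that C8-O3 would change before C4-C9 along the path holds: along the path C8-O3 changes before C4-C9.

That leaves the overall shape of the reaction: the forecast that the path would run in one stage holds: the path runs in one stage.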